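Start with the bonds, and read them off the drawing: `C[C:9]#[N+:8][N-:2][C:7](c1ccc(Br)cc1)=[O:5]>>C[c:9]1[n:8][n:2][c:7](-c2ccc(Br)cc2)[o:5]1`. One bond has to be made, C9-O5, and it closes the ring. Nothing has to break outright. Now look at the neighbours of that new bond. On the left, C9-N8 is drawn as a triple bond, C7-O5 as a double bond and N2-C7 as a single bond. On the right, each of them is a bond of the ring.

What about the formal charges? In the reactant, N8 carries a plus and N2 a minus, and the product is drawn with neither. Now count the new ring: two carbons, two nitrogens and one oxygen, so five atoms. The methyl group stays on C9, and the bromophenyl group stays on C7.

The step drawn here, read from left to right, is a ring closure of an N-acyl nitrile imine to a 1,3,4-oxadiazole.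

So what is open? How high is the saddle point between these two structures? Does its height stay one number when you change the method behind the energy? And what do the surroundings do to it? A height needs a convention, so let us settle that now. Throughout this lecture, barriers are counted from the reactant at its lowest located minimum; unless something else is named they are given in electronic energy, in the gas phase, at ωB97M-V/def2-TZVP//B3LYP-D3(BJ)/def2-SVP.

How high, then? The ring closure passes over a barrier of 5.1 kcal/mol in electronic energy above the reactant at its lowest located minimum at ωB97M-V/def2-TZVP//B3LYP-D3(BJ)/def2-SVP in the gas phase.

Is that the one number for this saddle point? Keep the optimised structures, change the method for the energy, and look again. On the geometries optimised at B3LYP-D3(BJ)/def2-SVP, the saddle point's and those of the minima on both sides, the barrier in electronic energy above the reactant at its lowest located minimum in the gas phase comes to 7.1 kcal/mol at B3LYP-D3(BJ)/def2-SVP, 8.4 kcal/mol at M06-2X/def2-TZVP, 6.8 kcal/mol at ωB97X-D/def2-TZVP and 5.1 kcal/mol at ωB97M-V/def2-TZVP.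

Now take the method that produced the structures as your reference, and compare against it. Going from B3LYP-D3(BJ)/def2-SVP to M06-2X/def2-TZVP//B3LYP-D3(BJ)/def2-SVP, in electronic energy in the gas phase, raises the barrier, counted from the reactant at its lowest located minimum, by 1.3 kcal/mol. What about the next method on your list? Going from B3LYP-D3(BJ)/def2-SVP to ωB97X-D/def2-TZVP//B3LYP-D3(BJ)/def2-SVP, in electronic energy in the gas phase, moves the barrier, counted from the reactant at its lowest located minimum, by 0.3 kcal/mol, which counts as about the same.

Leave the methods there and turn to the surroundings. So far the molecule has been alone. Put it into a solvent, and you have two solvents to try, each in two continuum models. Begin with the first solvent and its first model. Going from the gas phase to a conductor-like polarizable continuum model of acetonitrile at B3LYP-D3(BJ)/def2-SVP, in electronic energy, raises the barrier, counted from the reactant at its lowest located minimum, by 1.6 kcal/mol. Its second model comes next. Going from the gas phase to the SMD (solvation model based on density) continuum model of acetonitrile at B3LYP-D3(BJ)/def2-SVP, in electronic energy, raises the barrier, counted from the reactant at its lowest located minimum, by 1.7 kcal/mol.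

And the other solvent? Take its two models in the same order. Going from the gas phase to a conductor-like polarizable continuum model of toluene at B3LYP-D3(BJ)/def2-SVP, in electronic energy, moves the barrier, counted from the reactant at its lowest located minimum, by 0.8 kcal/mol, which counts as about the same. Then comes the second one. Going from the gas phase to the SMD (solvation model based on density) continuum model of toluene at B3LYP-D3(BJ)/def2-SVP, in electronic energy, raises the barrier, counted from the reactant at its lowest located minimum, by 1.4 kcal/mol.

Where does the step lead, once the ring is closed? The step has a reaction energy in electronic energy between the minima at the two ends of the path at B3LYP-D3(BJ)/def2-SVP in the gas phase that comes to -31.4 kcal/mol. The path also has a reaction energy in electronic energy between the minima at the two ends of the path at ωB97M-V/def2-TZVP//B3LYP-D3(BJ)/def2-SVP in the gas phase that comes to -39.5 kcal/mol.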